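Let us start with what sits around the reacting atoms in `COC(=O)c1ccc([C@@H:6]2[CH:8]=[CH:7][CH2:2][S:4]2(=O)=O)cc1`. The molecule holds a five-membered ring. S4 carries two oxygens and is bonded to two carbons, C6 and C2. C6 bears one hydrogen and a benzene ring, and that benzene ring has a methyl ester at the opposite position. C2 is a methylene group bonded to C7, and C7 is doubly bonded to C8, the neighbour of C6.

On the right of the arrow we write the diene `[CH2:2]=[CH:7]/[CH:8]=[CH:6]\c1ccc(C(=O)OC)cc1` and `O=[S:4]=O`. C6-S4 breaks and C2-S4 breaks. C6-C8 rises to a double bond, C7-C2 rises to a double bond, and C8-C7 drops to a single bond. As drawn, from left to right, this step is a cheletropic loss of sulfur dioxide from a 3-sulfolene to a diene.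

Three things stay open for us. How high does the saddle point of this step stand above the reactant? If the geometries stay as they are and the level of theory changes, what happens to that number? And what does a continuum solvent do to it?

Each of those questions asks for a barrier, and a barrier needs a convention. We write ours at the top of the board: energies are given in electronic energy at ωB97M-V/def2-TZVP//B3LYP-D3(BJ)/def2-SVP in the gas phase, unless something else is named, and a barrier is counted from the reactant at its lowest located minimum. In the calculation, this saddle point has a barrier of 34.4 kcal/mol in electronic energy above the reactant at its lowest located minimum at ωB97M-V/def2-TZVP//B3LYP-D3(BJ)/def2-SVP in the gas phase.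

Now we hold the structures fixed and walk along the row of levels: on the geometries optimised at B3LYP-D3(BJ)/def2-SVP, the saddle point's and those of the minima on both sides, the barrier in electronic energy above the reactant at its lowest located minimum in the gas phase comes to 19.0 kcal/mol at B3LYP-D3(BJ)/def2-SVP, 22.2 kcal/mol at B3LYP/6-31G(d), 21.5 kcal/mol at B3LYP-D3(BJ)/6-31G(d), 29.6 kcal/mol at M06-2X/6-31G(d) and 34.4 kcal/mol at ωB97M-V/def2-TZVP. Next we take the level of the geometries as our reference column and read each entry against it. For the first entry, in electronic energy in the gas phase, the change from B3LYP-D3(BJ)/def2-SVP to B3LYP/6-31G(d)//B3LYP-D3(BJ)/def2-SVP raises the barrier, counted from the reactant at its lowest located minimum, by 3.2 kcal/mol. With the second, in electronic energy in the gas phase, the change from B3LYP-D3(BJ)/def2-SVP to B3LYP-D3(BJ)/6-31G(d)//B3LYP-D3(BJ)/def2-SVP raises the barrier, counted from the reactant at its lowest located minimum, by 2.5 kcal/mol. For the third, in electronic energy in the gas phase, the change from B3LYP-D3(BJ)/def2-SVP to M06-2X/6-31G(d)//B3LYP-D3(BJ)/def2-SVP raises the barrier, counted from the reactant at its lowest located minimum, by 10.6 kcal/mol.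

Last comes the medium, and we stay in that reference column. We have two solvents on the board, each with two continuum models, which makes four entries. With the first solvent, going from the gas phase to a conductor-like polarizable continuum model of acetonitrile at B3LYP-D3(BJ)/def2-SVP, in electronic energy, raises the barrier, counted from the reactant at its lowest located minimum, by 1.7 kcal/mol. Staying with that solvent, going from the gas phase to the SMD (solvation model based on density) continuum model of acetonitrile at B3LYP-D3(BJ)/def2-SVP, in electronic energy, raises the barrier, counted from the reactant at its lowest located minimum, by 1.6 kcal/mol. Then we turn to the other solvent, where going from the gas phase to a conductor-like polarizable continuum model of toluene at B3LYP-D3(BJ)/def2-SVP, in electronic energy, moves the barrier, counted from the reactant at its lowest located minimum, by 0.9 kcal/mol, which counts as about the same. And with its second model, going from the gas phase to the SMD (solvation model based on density) continuum model of toluene at B3LYP-D3(BJ)/def2-SVP, in electronic energy, moves the barrier, counted from the reactant at its lowest located minimum, by 0.7 kcal/mol, which counts as about the same.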